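`N#CC[C:2](CC#N)=[S+:7][O-:5].C[C:1]#[C:4]CO`

Start with the groups. In the left-hand molecule C2 carries two cyanomethyl groups and a double bond to S7, and S7 carries O5, with a formal plus on S7 and a formal minus on O5. In the alkyne C1 and C4 are the triple-bonded carbons: C1 carries a methyl group, C4 a hydroxymethyl group, and neither bears a hydrogen. The two ends of the triple bond differ, so the labels matter here.

The reaction as drawn: `N#CC[C:2](CC#N)=[S+:7][O-:5].C[C:1]#[C:4]CO>>C[C:1]1=[C:4](CO)[O:5][S:7][C:2]1(CC#N)CC#N`.

As drawn, from left to right, this step is a 1,3-dipolar cycloaddition of a sulfine (a thiocarbonyl oxide) to an alkyne.

Reading the labels: C2 joins C1, the methyl end, and O5 joins C4, the hydroxymethyl end. Two bonds form, C2-C1 and O5-C4, and the product holds a five-membered ring of C2, C1, C4, O5 and S7. C2-S7 drops to a single bond. C1-C4 drops to a double bond, which stays in the ring. C2 ends up with four single bonds, both cyanomethyl groups still on it. The drawn product carries no formal charges. The hydroxyl group and both cyano groups stand the same on each side of the arrow, so I leave them out of what follows.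

Two conventions for these notes. Unless the sentence names something else, read every energy as electronic energy at B3LYP-D3(BJ)/def2-SVP in the gas phase and every barrier as measured from the complex of the two partners. By bond order is meant the Wiberg bond order in the IAO basis.

Now along the path, watching C2-C1 and O5-C4, the two contacts that become bonds. 1% into the stretch of the path in which the bonds change, the electronic energy at B3LYP-D3(BJ)/def2-SVP in the gas phase stands at 12.9 kcal/mol above the complex of the two partners; C2-C1 is 2.66 Å long (bond order 0.06), O5-C4 is 2.69 Å long (0.04).

How high does the energy get between the two ends of the path? The calculation finds a barrier that comes to 21.8 kcal/mol in electronic energy above the complex of the two partners at B3LYP-D3(BJ)/def2-SVP in the gas phase. Beside it stands a barrier that comes to 29.5 kcal/mol in electronic energy above the complex of the two partners at ωB97M-V/def2-TZVP//B3LYP-D3(BJ)/def2-SVP in the gas phase.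

Where on the path does the transition state lie? The transition state comes at 33% of the stretch of the path in which the bonds change.

How far have the two forming bonds come there? At the transition state the two forming bonds stand, on average, at 30% of their change in bond order; under 40% counts as early and over 60% as late, so it is early; the per cent of the stretch measures something else, the place on the way.

Which of C2-C1 and O5-C4 has come further at that point? C2-C1 is further along than O5-C4 at the transition state.

Do the two bonds change together or one after the other? Along the path C2-C1 changes before O5-C4. In numbers, C2-C1 has made half of its change by 39% of the stretch of the path in which the bonds change, and O5-C4 has made half of its change by 60% of that stretch. The path runs in one stage.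

Look again at C2-C1 and O5-C4. 76% into the stretch of the path in which the bonds change, the electronic energy at B3LYP-D3(BJ)/def2-SVP in the gas phase stands at 9.3 kcal/mol below the complex of the two partners; C2-C1 is 1.61 Å long (bond order 0.92), O5-C4 is 1.81 Å long (0.72).

The path goes on beyond the point at 76% of that stretch: the energy there is still 40.5 kcal/mol above the minimum at the product end of the path. The step has a reaction energy that comes to -49.8 kcal/mol in electronic energy between the minima at the two ends of the path at B3LYP-D3(BJ)/def2-SVP in the gas phase. A basis as small as def2-SVP describes oxidised sulfur poorly. This step's reaction energy is better taken from ωB97M-V/def2-TZVP, which on the same geometries gives -44.2 kcal/mol.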